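How high is the barrier of the step `COC(=O)C[C:8]#[N+:4][S-:7].CS/[CH:6]=[CH:5]/C>>COC(=O)C[C:8]1=[N:4][S:7][C@@H:5](C)[C@@H:6]1SC` at each level of theory at hand, and how far does each number lie from that of the level at which the geometries were optimised?

Two new bonds have to be made: C8-C6 and S7-C5. The first joins C8, the carbon of the triple bond, which carries the methylene group and the ester group behind it, to C6, the alkene carbon that bears the methylsulfanyl group. The second joins S7, the terminal atom of the dipole with the formal negative charge, to C5, the alkene carbon that bears the methyl group. None of the drawn bonds breaks outright. C6-C5 drops to a single bond, and C8-N4, drawn triple on the left, is drawn double on the right. The formal charges on N4 and S7 are gone in the product, which contains a five-membered ring of three carbons, one nitrogen and one sulfur.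

The step drawn here, read from left to right, is a 1,3-dipolar cycloaddition of a nitrile sulfide to an alkene.

The saddle point and the minima on both sides were optimised at B3LYP-D3(BJ)/def2-SVP, and each other level is a single point on those geometries. What energy does the saddle point have, and how much does that number depend on the level? The level is B3LYP-D3(BJ)/def2-SVP in the gas phase and the energies are given in electronic energy, unless something else is named; a barrier is counted from the separated molecules.

On the structures just described, the step has a barrier of 2.4 kcal/mol in electronic energy above the separated molecules at B3LYP-D3(BJ)/def2-SVP in the gas phase. The first of the single points gives a barrier of 7.6 kcal/mol in electronic energy above the separated molecules at M06-2X/6-311+G(d,p)//B3LYP-D3(BJ)/def2-SVP in the gas phase. The second single point gives a barrier of 2.5 kcal/mol in electronic energy above the separated molecules at PBE0-D3(BJ)/def2-SVP//B3LYP-D3(BJ)/def2-SVP in the gas phase.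

What do the same levels give for the whole step, from the two reactants to the ring? The calculation arrives at a reaction energy in electronic energy between the separate, relaxed molecules of the two sides at B3LYP-D3(BJ)/def2-SVP in the gas phase that comes to -49.5 kcal/mol. The first of the single points yields a reaction energy in electronic energy between the separate, relaxed molecules of the two sides at M06-2X/6-311+G(d,p)//B3LYP-D3(BJ)/def2-SVP in the gas phase that comes to -52.2 kcal/mol. The second yields a reaction energy in electronic energy between the separate, relaxed molecules of the two sides at PBE0-D3(BJ)/def2-SVP//B3LYP-D3(BJ)/def2-SVP in the gas phase that comes to -57.9 kcal/mol.

How far does each barrier lie from the one at the level of the geometries? Taking the levels in the same order, going from B3LYP-D3(BJ)/def2-SVP to M06-2X/6-311+G(d,p)//B3LYP-D3(BJ)/def2-SVP, in electronic energy in the gas phase, raises the barrier, counted from the separated molecules, by 5.2 kcal/mol. For the remaining level, going from B3LYP-D3(BJ)/def2-SVP to PBE0-D3(BJ)/def2-SVP//B3LYP-D3(BJ)/def2-SVP, in electronic energy in the gas phase, moves the barrier, counted from the separated molecules, by 0.1 kcal/mol, which counts as about the same.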